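`CCO[C@@]1(C)C[C@:7]2(C)[N:5]=[N:4][C@H:6]1[N:1]=[N:2]2`

C7-N2 and N1-C6 break, and N1 and N2 leave as `N#N`. C7-N5 and C6-N4 each rise to a double bond, and N4-N5 drops to a single bond. What stays behind from `CCO[C@@]1(C)C[C@]2(C)N=N[C@H]1N=N2` is `CCO[C@]1(C)C=NN=C(C)C1`, a six-membered ring.

Before any figure is trusted, what has to be known? How high does the saddle point of this step stand? In which kind of energy is that height given, and counted from where? Does the figure move when the kind of energy changes?

A convention comes first: the level is ωB97M-V/def2-TZVP//B3LYP-D3(BJ)/def2-SVP in the gas phase and the energies are given in electronic energy, unless something else is named; a barrier is counted from the reactant at its lowest located minimum. On that footing, the step has a barrier of 12.3 kcal/mol in electronic energy above the reactant at its lowest located minimum at ωB97M-V/def2-TZVP//B3LYP-D3(BJ)/def2-SVP in the gas phase.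

Is a bare electronic energy the whole answer? The sceptic asks next about the zero-point energy. With it included, the saddle point stands at a barrier of 10.4 kcal/mol in electronic energy with zero-point energy above the reactant at its lowest located minimum at ωB97M-V/def2-TZVP//B3LYP-D3(BJ)/def2-SVP in the gas phase. What is the shift, taken by itself? Going from electronic energy to electronic energy with zero-point energy at B3LYP-D3(BJ)/def2-SVP in the gas phase lowers the barrier, counted from the reactant at its lowest located minimum, by 1.9 kcal/mol.

Then comes the enthalpy. The enthalpy of activation is the enthalpy of the transition state minus the enthalpy of the reactant. For this step, the calculation reports a barrier of 10.7 kcal/mol in enthalpy above the reactant at its lowest located minimum at ωB97M-V/def2-TZVP//B3LYP-D3(BJ)/def2-SVP in the gas phase.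

What happens once free energy is asked for? The harmonic treatment brings a barrier of 9.9 kcal/mol in free energy (harmonic, 1 atm) above the reactant at its lowest located minimum at ωB97M-V/def2-TZVP//B3LYP-D3(BJ)/def2-SVP in the gas phase. How large is that shift from the electronic energy? Going from electronic energy to free energy (harmonic, 1 atm) at B3LYP-D3(BJ)/def2-SVP in the gas phase lowers the barrier, counted from the reactant at its lowest located minimum, by 2.4 kcal/mol.

A harmonic treatment of every mode is a choice, and the low modes deserve a separate question. With those modes handled after Grimme, the step has a barrier of 10.0 kcal/mol in free energy (low modes after Grimme, 1 atm) above the reactant at its lowest located minimum at ωB97M-V/def2-TZVP//B3LYP-D3(BJ)/def2-SVP in the gas phase. Does the standard state matter as well? With the other standard state, the same treatment carries a barrier of 10.0 kcal/mol in free energy (low modes after Grimme, 1 M) above the reactant at its lowest located minimum at ωB97M-V/def2-TZVP//B3LYP-D3(BJ)/def2-SVP in the gas phase, and the harmonic one carries a barrier of 9.9 kcal/mol in free energy (harmonic, 1 M) above the reactant at its lowest located minimum at ωB97M-V/def2-TZVP//B3LYP-D3(BJ)/def2-SVP in the gas phase.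

One question remains: where does the count begin? The reactant `CCO[C@@]1(C)C[C@]2(C)N=N[C@H]1N=N2` is one molecule, so there are no separated partners and no complex to choose between. The path has a minimum at its reactant end, and that is a starting point of its own. Counted from there, the saddle point carries a barrier of 12.3 kcal/mol in electronic energy above the minimum at the reactant end of the path at ωB97M-V/def2-TZVP//B3LYP-D3(BJ)/def2-SVP in the gas phase.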